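Bonds to make and break in `C[N+:8](=[CH2:4])[C-:5](C=O)[CH:6]=[O:3]>>C[N:8]1[CH2:4][O:3][CH:6]=[C:5]1C=O`, by label. C4-O3 forms. C5-C6 rises to a double bond. N8-C4 drops to a single bond, and C6-O3 drops to a single bond. That makes one new bond and none that goes away entirely; the other three change order.

Now the reactant, atom by atom, so I can redraw it from memory. N8 carries the methyl group and a positive formal charge, with a double bond to the methylene end C4 and a single bond to C5. C5 carries the negative formal charge and two formyl groups. One of them is C6 with its oxygen O3; the other has no label. Read along the chain: C4, N8, C5, C6, O3. That is five atoms, with a double bond at each end and the negative charge on the middle atom. The two ends are C4 and O3, and those are the atoms that join, so the chain closes on itself.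

Arrows, drawn by hand: the lone pair on C5 moves into C5-C6, the pi pair of C6-O3 moves out onto O3, O3 reaches C4, and the pi pair of N8-C4 ends up as a lone pair on N8. Three pairs shift and both formal charges disappear.

The product `C[N:8]1[CH2:4][O:3][CH:6]=[C:5]1C=O` is neutral and has a five-membered ring of N8, C4, O3, C6 and C5. In it C4 is a methylene between N8 and O3, C6 keeps its hydrogen, and N8 keeps its methyl group. C5 keeps the unlabelled formyl group, which is a formyl group on both sides of the arrow.

The question left is how high the barrier to this closure stands.

No structure was relaxed in a solvent: each number there rests on single points at the gas-phase geometries and is set against the gas phase; energies are electronic, at B3LYP-D3(BJ)/def2-SVP, the barrier counted from the minimum at the reactant end of the path; 0.5 kcal/mol or less counts as about the same.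

For the closure of C4 onto O3 the calculation finds a barrier of 10.8 kcal/mol in the gas phase.

In the ring as drawn, N8 and O3 stand on either side of C4.

With the conductor-like model, acetonitrile raises the barrier by 0.4 kcal/mol; toluene raises it by 0.2 kcal/mol: both count as about the same as in the gas phase.

With SMD, acetonitrile lowers the barrier by 0.3 kcal/mol; toluene lowers it by 0.2 kcal/mol: both count as about the same as in the gas phase.

The two continuum models part most for acetonitrile: SMD gives a barrier 0.7 kcal/mol lower than the conductor-like model.

Charges are IAO charges.

The labelled atoms are the nitrogen N8, the methylene carbon C4, the carbon C5 with the negative formal charge, and the formyl carbon C6 with its oxygen O3; at them C4-O3 forms, C5-C6 rises to a double bond, and N8-C4 and C6-O3 drop to single bonds.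

At the transition state the labelled atoms bear 0.25 e less charge, signs aside, than at the reactant end of the path.

Take 100 steps computed alike whose labelled atoms bear over 0.10 e less charge, signs aside, at the transition state: acetonitrile in the conductor-like model lowers the barrier in 31 of them, leaves it about the same in 35 and raises it in 34; this step is among the 35 with about the same barrier; in SMD acetonitrile leaves this step's barrier about the same.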